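`C[B:2](C)[CH2:3]/[CH:1]=[CH:9]/c1ccoc1`

Two methyl groups sit on boron B2, and a furan ring sits on C9, the alkene carbon at the end of the chain from C3 through C1: `C[B:2](C)[CH2:3]/[CH:1]=[CH:9]/c1ccoc1>>C[B:2](C)[C@@H:9](c1ccoc1)[CH:1]=[CH2:3]`.

The step drawn here, read from left to right, is a 1,3-borotropic shift of an allylboron compound.

What is the molecule on the left? Boron B2 has three partners, the two methyl groups and the methylene carbon C3. C3 is bonded to C1, and C1 is double-bonded to C9, with C3 and the furan ring drawn trans across that double bond. C1 and C9 each bear one hydrogen. The furan ring has five members, one of them oxygen, and it is attached to C9 through a ring carbon that has no bond to that oxygen.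

What is the molecule on the right? Boron B2 stands on C9, which has four different partners: B2, a hydrogen, the furan ring and C1. The configuration at C9 is drawn as one defined arrangement. C1 and C3 form a vinyl group, with C3 as its terminal methylene.

Which bonds differ between the two sides? B2-C9 is the new bond on the product side, and B2-C3 is gone. C1-C9 drops to a single bond, and C3-C1 rises to a double bond.

By reaction energy is meant the difference between the reactant and the product, each at its lowest located minimum; the geometries come from B3LYP-D3(BJ)/def2-SVP and stay the same at both levels; all energies are electronic energies in the gas phase.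

This step's reaction energy is 8.5 kcal/mol at B3LYP/def2-SVP and 5.9 kcal/mol at B3LYP-D3(BJ)/def2-SVP, a shift of -2.6 kcal/mol.

In this class, with 211 steps counted, the median shift is -1.9 kcal/mol, with eight of ten between -2.9 kcal/mol and -0.8 kcal/mol; this step, one of those counted, lies inside that span.

Given a further step of the class, the reaction energy at B3LYP-D3(BJ)/def2-SVP is estimated as the one at B3LYP/def2-SVP less 1.9 kcal/mol, give or take 1.1 kcal/mol, that span's farthest reach from its median; it is the shift's spread that the margin measures: how near either level comes to the true value is another matter.

Applied to this step, the rule turns 8.5 kcal/mol into 6.6 kcal/mol (less 1.9 kcal/mol); the value computed at B3LYP-D3(BJ)/def2-SVP is 5.9 kcal/mol, a gap of 0.7 kcal/mol, inside the margin.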